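`CCO/[C:4]([C:6](CC)=[O:2])=[C:5](\C)[O:1][C:3](C)=O>>CCO/[C:4](=[C:6](\CC)[O:2][C:3](C)=O)[C:5](C)=[O:1]`

`CC[C:6](=[O:2])/[C:4](c1ccoc1)=[C:5](/C)[O:1][C:3](C)=O>>CC/[C:6]([O:2][C:3](C)=O)=[C:4](\c1ccoc1)[C:5](C)=[O:1]`

As drawn, from left to right, either reaction is a 1,5-shift of an acyl group between the two oxygens of an enol ester of a 1,3-dicarbonyl compound.

Both reactions share one frame, in which C4 is bonded to C5 and to C6. In each reactant, C4 is double-bonded to C5, and C5 bears a methyl group and O1. O1 carries an acetyl group, whose carbonyl carbon is C3. C6 is a ketone carbon, double-bonded to O2 and bearing an ethyl group. The acetyl group passes from one oxygen to the other: O2-C3 forms and O1-C3 breaks. In the same step, C4-C5 drops to a single bond, C6-C4 rises to a double bond, C5-O1 rises to a double bond and O2-C6 drops to a single bond. The one group that is changed is the third substituent on C4. The ethoxy member has an ethoxy group there, bound to C4 through its oxygen. The 3-furyl member has a 3-furyl group there, bound to C4 through a ring carbon. C4 neither gains nor loses a bond to any atom. It stands next to C5 and C6, the carbons that bear O1 and O2, and the changed group is attached to this central carbon. Each product is an isomeric enol ester, with a methyl ketone at C5 and the acetate on O2 of the ethyl-bearing C6.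

Which barrier is the lower is said only for gaps over 1.0 kcal/mol; the zero of both barriers is the reactant at its lowest located minimum; all barriers here are electronic energies from one level, B3LYP-D3(BJ)/def2-SVP; both media use one set of geometries, optimised in the gas phase. In the gas phase the barrier is 14.0 kcal/mol for the ethoxy member and 12.2 kcal/mol for the 3-furyl member; the 3-furyl member's is the lower by 1.8 kcal/mol. The barriers in a conductor-like polarizable continuum model of acetonitrile are 14.4 kcal/mol for the ethoxy member and 12.3 kcal/mol for the 3-furyl member: the 3-furyl member has the lower barrier, by 2.1 kcal/mol. Between the gas phase and the conductor-like model of acetonitrile the two barriers move by +0.4 kcal/mol (the ethoxy member) and +0.1 kcal/mol (the 3-furyl member); the 3-furyl member's barrier less the ethoxy member's makes a gap of -1.8 kcal/mol before the change and of -2.1 kcal/mol after, a move of 0.3 kcal/mol. With 311 pairs of 235 reactions of this class counted, a barrier's move has a median size of 0.5 kcal/mol, a gap's move one of 0.3 kcal/mol, and eight of ten gaps move by no more than 0.8 kcal/mol; counted over the 175 pairs whose gap is called in the gas phase: the same order in the conductor-like model of acetonitrile in 149, the other order in none, too close to call in 26; this pair is one of those counted. Turning to a further pair of the class, what the gap is in the gas phase serves as the estimate in the conductor-like model of acetonitrile, and eight of ten stay within 0.8 kcal/mol of that; a barrier by itself moves by 0.5 kcal/mol in the median, more than a gap (0.3 kcal/mol) but less than twice as far; none of these numbers says how accurate the continuum model is. This pair's own move of the gap, 0.3 kcal/mol, lies within the 0.8 kcal/mol that covers eight cases of ten; the pair's order holds: the 3-furyl member has the lower barrier in the gas phase and in the conductor-like model of acetonitrile.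

How often such an estimate holds was counted on some computed cases of the class; for further cases it may hold less often.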